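The forecaster had the structures, the bonds that change, the level, the medium and the question. It had no number of the calculation. I start where it started, with the step as drawn: `Cc1ccc[n:8]c1.C=CC[CH2:7][Br:3]>>C=CC[CH2:7][n+:8]1cccc(C)c1.[Br-:3]`.

The step drawn here, read from left to right, is a Menshutkin-type alkylation of an azine at nitrogen by an alkyl halide.

Partner A is `Cc1ccc[n:8]c1`, which bears N8, and partner B is `C=CC[CH2:7][Br:3]`, which bears Br3 and C7. I read partner A. It is a six-membered ring with N8 in the ring and a methyl group on a ring carbon. One ring carbon stands between N8 and the carbon that bears the methyl group. Now partner B. C7 is a methylene carbon and carries Br3. A second methylene group links C7 to the double bond at the far end of the chain. The changes are plain. N8-C7 forms. C7-Br3 breaks. I fix my terms before going on. Charges are IAO charges and bond orders are Wiberg bond orders in the IAO basis, at B3LYP-D3(BJ)/ma-def2-SVP (with p functions on hydrogen). On the right of the arrow, N8 bears a formal positive charge and bromide stands alone as an anion.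

What would someone make of this with no numbers at all? I begin with the barrier. The forecaster reasoned that C7 would behave like the carbon of a simple primary alkyl bromide. It reasoned that the double bond would stand too far away to help. The forecaster thought that the methyl group would raise the nucleophilicity of N8 slightly. The forecaster expected bromide to be a good leaving group. It judged that bringing two molecules together would add an entropic cost. The forecaster inferred one figure for the barrier from these points.

Next, the lengths. The forecaster pictured the carbon-bromine bond stretched well beyond its resting length. It pictured the nitrogen-carbon bond as still long because a nitrogen nucleophile should attack from a distance. Each of the two bonds got a figure of its own.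

Then the look of the saddle point. The forecaster reasoned that the breaking bond would stand further along in relative terms than the forming one. The forecaster argued that much charge would move onto bromine. It concluded that the transition state would be central.

I turn to the calculation, and I take the height of the climb. What follows is free energy (harmonic, 1 atm) at ωB97M-V/def2-TZVP on geometries from B3LYP-D3(BJ)/ma-def2-SVP (with p functions on hydrogen) in a conductor-like polarizable continuum model of acetonitrile wherever nothing else is named, with each barrier counted from the separated molecules; the geometries were optimised in that medium too. I note the electronic figure, and the calculation gives a 10.7 kcal/mol barrier in electronic energy above the separated molecules at B3LYP-D3(BJ)/ma-def2-SVP (with p functions on hydrogen) in a conductor-like polarizable continuum model of acetonitrile. The figure I want is a 26.3 kcal/mol barrier in free energy (harmonic, 1 atm) above the separated molecules at ωB97M-V/def2-TZVP//B3LYP-D3(BJ)/ma-def2-SVP (with p functions on hydrogen) in a conductor-like polarizable continuum model of acetonitrile. The blind forecast of 24.0 kcal/mol for the barrier in free energy (harmonic, 1 atm) above the separated molecules at ωB97M-V/def2-TZVP//B3LYP-D3(BJ)/ma-def2-SVP (with p functions on hydrogen) in a conductor-like polarizable continuum model of acetonitrile was 2.3 kcal/mol too low.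

What about the two ends of the step? The balance comes to a reaction energy in free energy (harmonic, 1 atm) between the separate, relaxed molecules of the two sides at ωB97M-V/def2-TZVP//B3LYP-D3(BJ)/ma-def2-SVP (with p functions on hydrogen) in a conductor-like polarizable continuum model of acetonitrile that comes to -12.9 kcal/mol.

I split the saddle point into its two partners. The electronic distortion energy of partner A at B3LYP-D3(BJ)/ma-def2-SVP (with p functions on hydrogen) in a conductor-like polarizable continuum model of acetonitrile, 0.2 kcal/mol, is smaller than that of partner B, 18.8 kcal/mol. Next comes an electronic interaction energy of -8.4 kcal/mol between the two distorted partners at the transition state at B3LYP-D3(BJ)/ma-def2-SVP (with p functions on hydrogen) in a conductor-like polarizable continuum model of acetonitrile.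

Now the atoms, one at a time. On N8 I find a charge of -0.33 e on N8 at the reactant end of the path, then a charge of -0.20 e on N8 at the transition state. On C7 I find a charge of -0.24 e on C7 at the reactant end of the path, then a charge of -0.08 e on C7 at the transition state. On Br3 I find a charge of -0.15 e on Br3 at the reactant end of the path, then a charge of -0.60 e on Br3 at the transition state.

Now the shape. The three reacting atoms span an angle N8-C7-Br3 of 163° at the transition state. The saddle point itself has a single imaginary frequency of 410i cm-1. Of the stretching of the two forming and breaking bonds in the imaginary mode, N8-C7 makes up 52%.

I take the bond that must break. The path opens with C7-Br3 measuring 1.99 Å at the reactant end of the path. The optimised saddle point has C7-Br3 measuring 2.45 Å at the transition state. The forecast of 2.50 Å for C7-Br3 was 0.05 Å too long, which counts as a hit.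

I take the bond that must form. The same structure has N8-C7 measuring 2.25 Å. The forecast of 2.10 Å for N8-C7 was 0.15 Å too short, which counts as a hit. The path ends with N8-C7 measuring 1.48 Å at the product end of the path.

One question remains. How far has the step come at the saddle point? The computed structure carries a bond order of 0.27 for N8-C7 at the transition state and a bond order of 0.52 for C7-Br3. N8-C7 stands at 28% of its change in bond order. C7-Br3 stands at 46% of its change in bond order. On average the two forming and breaking bonds stand at 37% of their change in bond order, and the structure has a synchronicity of 0.77 at the transition state. Along the path the bonds change in one stage. The blind forecast that the transition state would be central does not hold: the saddle point is early.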